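`O=[N+]([O-])c1cccc([C:7]([CH:2]=[C:3]=[O:6])=[O:1])c1.C[C:5]#[CH:10]`

The bonds to make are O1-C5 and C3-C10, in this reaction as drawn: `O=[N+]([O-])c1cccc([C:7]([CH:2]=[C:3]=[O:6])=[O:1])c1.C[C:5]#[CH:10]>>C[c:5]1[o:1][c:7](-c2cccc([N+](=O)[O-])c2)[cH:2][c:3](=[O:6])[cH:10]1`. The step drawn here, read from left to right, is a [4+2] cycloaddition of an alpha-oxoketene with an alkyne to a 4H-pyran-4-one.

No bond breaks outright and no atom leaves, as both molecules end up whole in a single product. All the other changes are changes of bond order. The oxoketene is a short open chain. O1 is the ketone oxygen, double-bonded to C7. C7 is joined by a single bond to C2, C2 by a double bond to C3, and C3 by a double bond to O6. Beyond O1 and C2, C7 carries a benzene ring, and that ring has a nitro group meta to C7. C2 carries one hydrogen. C3 carries nothing besides C2 and O6. The other molecule is propyne, with a triple bond between C5 and C10. C5 carries the methyl group and C10 carries the hydrogen.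

The pairing of the ends is fixed by the drawing: the ketone oxygen O1 joins the methyl-bearing C5, and the ketene carbon C3 joins the hydrogen-bearing C10. In the same step O1-C7 drops to a single bond, C7-C2 rises to a double bond, C2-C3 drops to a single bond, and C5-C10 drops to a double bond. O6 is drawn with a double bond to C3 on both sides of the arrow. The product has a new six-membered ring of O1, C5, C10, C3, C2 and C7, with the methyl group on C5, the nitrophenyl group on C7 and the ring carbonyl at C3.

Gas phase, electronic energies, barriers from the separated molecules; the geometries come from B3LYP-D3(BJ)/def2-SVP. Between M06-2X/def2-TZVP and ωB97M-V/def2-TZVP this step's barrier moves by -0.6 kcal/mol: from 20.0 kcal/mol to 19.4 kcal/mol. In its class, 127 steps computed alike, the same change comes to -1.0 kcal/mol in the median and to between -1.6 kcal/mol and -0.3 kcal/mol in eight of ten: this step lies inside that span. For a next step of this class computed alike: add the class's median to the barrier at M06-2X/def2-TZVP and allow for 0.7 kcal/mol: in eight of ten or more of these steps the sum lay that near the barrier at ωB97M-V/def2-TZVP. For this step too the sum came within the allowance: 19.0 kcal/mol, 0.4 kcal/mol from its barrier at ωB97M-V/def2-TZVP; taken as it is, the barrier at M06-2X/def2-TZVP misses that at ωB97M-V/def2-TZVP by 0.6 kcal/mol; this step is itself among the 127 steps counted.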